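What sits on the reacting atoms? In `C[C:2](=[CH2:5])[CH2:3]O` the carbon C3 bears a hydroxyl group and the hydrogen H3. Its neighbour C2 bears a methyl group and is doubly bonded to the methylene carbon C5. The other reactant, `C=[C:9]=[NH:7]`, has a central carbon C9 that is doubly bonded to the nitrogen N7 on one side and to a methylene group on the other.

Which bonds must change to give `C=[C:9]([NH2:7])[CH2:5]/[C:2](C)=[CH:3]\O`? C5-C9 forms and N7-H3 forms, while C3-H3 breaks. As drawn, C5-C2 drops to a single bond, C2-C3 rises to a double bond, and C9-N7 drops to a single bond. The six reacting atoms make up a ring of six at the transition state.

What would one expect from the structures alone? The forecaster reasoned that the central carbon of the cumulene is electrophilic and that the nitrogen lone pair is placed to accept the hydrogen. It reasoned that the hydroxyl and methyl groups should make the alkene partner more nucleophilic (a mistake for the hydroxyl, which sits on a saturated carbon and withdraws inductively from the double bond) and should stabilise positive charge on the allyl fragment. The forecaster thought that unactivated partners of this kind would face a high barrier, and it expected the two groups and the reactive cumulene to bring it down somewhat. For the geometry it expected a carbon-carbon contact with real bond order and a carbon-hydrogen bond stretched only moderately. The forecaster judged the two bonds to be close, but it guessed that C5-C9 would be further along than C3-H3.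

Bond orders (Wiberg, IAO basis) and IAO charges are ours, at B3LYP-D3(BJ)/def2-SVP on the geometries of the RGD1 data set. The saddle point and the energies are that set's own: electronic energies at B3LYP-D3/TZVP in the gas phase, each side as the set optimised it, each molecule on its own. The set assigned the saddle point to this reaction with a trained classifier, and it reports no path followed from it at a DFT level.

How long are the three bonds at the saddle point? The optimised structure has 2.02 Å for C5-C9 and 1.44 Å for N7-H3 and 1.28 Å for C3-H3 at the transition state. For the carbon-carbon contact, the forecast of 1.95 Å for C5-C9 is 0.07 Å shorter than the calculated value and counts as a hit. The forecast of 1.28 Å for C3-H3 is exactly the calculated value and counts as a hit.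

How far has each bond come? In shares of bond-order change, C5-C9 has made 47% of its change in bond order, and C3-H3 has made 43% of its change in bond order. The blind forecast that C5-C9 would be further along than C3-H3 at the transition state stays open: the calculation does not settle it. Of the two bonds to hydrogen, C3-H3 and N7-H3 are about equally far along at the transition state. As for the place of the structure between the two sides, the saddle point is central.

How high is the climb? The calculation finds a barrier above the separate reactants that comes to 31.5 kcal/mol. On that height, the blind forecast of 26.0 kcal/mol for the barrier lies 5.5 kcal/mol under the calculated value.

How do the two sides compare? The step has a reaction energy of -31.6 kcal/mol. The way back faces a reverse barrier of 63.1 kcal/mol above the product.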